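Start with what is drawn. The substrate `O=C1C=CC(=O)[CH:6]=[C:7]1Cl` is a six-membered ring with two ketone groups and two ring double bonds. The reacting double bond is C7-C6. C6 carries a hydrogen, C7 carries a chlorine, and each of the two carbons sits next to one of the ketone carbons. The reagent `FC(F)(F)[C:3](=[O:10])[O:5][OH:8]` has a trifluoromethyl group on the carbon C3, which is double-bonded to O10 and single-bonded to O5. O5 is bonded to O8, and O8 holds the hydrogen H8.

The products are the epoxide `O=C1C=CC(=O)[C@H:6]2[C@:7]1(Cl)[O:8]2` and the acid `FC(F)(F)[C:3]([OH:10])=[O:5]`. To get there, C7-O8 forms and C6-O8 forms, which closes the three-membered ring. O8-O5 breaks, O8-H8 breaks, and H8-O10 forms, so the hydrogen ends up on what was the carbonyl oxygen. C7-C6 and C3-O10 drop to single bonds, and C3-O5 rises to a double bond.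

A forecaster who saw only these structures expected one oxygen transfer through a single transition state with no intermediate. The forecaster reasoned that the two ketone groups and the chlorine make the double bond a poor partner for an oxygen that wants electrons. It reasoned that the trifluoromethyl group would make up only part of this, so the barrier should come out above that of a plain alkene. The forecaster thought that O8 would go to the hydrogen-bearing carbon C6 first, and that the move of H8 to O10 would come later. The forecaster argued that a deactivated substrate should push the transition state later than usual, and it concluded that the transition state would be central.

Now to the path itself. Two conventions come ahead of the numbers: the level is B3LYP-D3(BJ)/def2-SVP in the gas phase and the energies are given in electronic energy, unless something else is named; a barrier is counted from the complex of the two partners; and the bond orders are of Wiberg's kind, in the IAO basis.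

The place to look on the way up is the oxygen O8 and its four neighbours: the two ring carbons, the hydrogen it holds and the oxygen it has to leave. In the calculation, 24% into the stretch of the path in which the bonds change, the electronic energy at B3LYP-D3(BJ)/def2-SVP in the gas phase stands at 19.8 kcal/mol above the complex of the two partners; C7-O8 is 2.33 Å long (bond order 0.13), C6-O8 is 2.08 Å long (0.22), H8-O10 is 1.68 Å long (0.12), O8-H8 is 1.00 Å long (0.73), O8-O5 is 1.71 Å long (0.68).

Where does the top of the hill lie on this stretch? The computed answer is that the transition state lies at 39% of the stretch of the path in which the bonds change. On the position of the saddle point, the blind forecast that the transition state would be central does not hold: judged by how far the bond changes have come, the transition state is early.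

How high is it? The path's own energy scale has a barrier of 22.4 kcal/mol in electronic energy above the complex of the two partners at B3LYP-D3(BJ)/def2-SVP in the gas phase. A single-point energy on the same geometries yields a barrier of 32.6 kcal/mol in electronic energy above the complex of the two partners at ωB97M-V/def2-TZVP//B3LYP-D3(BJ)/def2-SVP in the gas phase. The blind forecast of 22.0 kcal/mol for the barrier in electronic energy above the complex of the two partners at B3LYP-D3(BJ)/def2-SVP in the gas phase lies 0.4 kcal/mol under the calculated value and counts as a hit.

Beyond the top, the thing to watch is the hydrogen H8, which still has to change hands, and the second carbon, C7. On the far side of the hill, 77% into the stretch of the path in which the bonds change, the electronic energy at B3LYP-D3(BJ)/def2-SVP in the gas phase stands at 6.7 kcal/mol above the complex of the two partners; C7-O8 is 1.92 Å long (bond order 0.49), C6-O8 is 1.48 Å long (0.86), H8-O10 is 1.36 Å long (0.38), O8-H8 is 1.20 Å long (0.47), O8-O5 is 2.22 Å long (0.09).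

Do the five bonds move as one, or in turn? For the two carbon-oxygen bonds, along the path C7-O8 lags behind C6-O8. For the peroxide bond and the hydrogen, along the path O8-O5 changes before H8-O10, and along the path H8-O10 and O8-H8 change together. Turning to the sequence that was put to the test: the blind forecast that C6-O8 would change before H8-O10 along the path holds: along the path C6-O8 changes before H8-O10.

What remains is the number of stages. The forecast that the path would run in one stage holds: the path has a single stage.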